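`CN(C)C(=O)[CH2:3][C:9](=O)[CH:4]=[N+:1]=[N-:8]`

Straight off the drawing: the methylene carbon C3 stands between the carbonyl carbon of a dimethylamide group and the ketone carbon C9, and C9 carries the diazo carbon C4: `CN(C)C(=O)[CH2:3][C:9](=O)[CH:4]=[N+:1]=[N-:8]>>CN(C)C(=O)[CH2:3][CH:4]=[C:9]=O.[N:1]#[N:8]`. As drawn, from left to right, this step is a Wolff rearrangement. The reactant is one open chain, a diazo ketone with the amide at its other end. C4 bears one hydrogen and a double bond to N1. N1 has the formal plus charge and the terminal nitrogen N8 the formal minus charge. On the product side stand two molecules, a ketene and dinitrogen. C3-C9 breaks and C3-C4 forms, with C3 passing from C9 to C4. C4-N1 breaks as well, and N1 and N8 leave as the dinitrogen molecule. C9-C4 rises to a double bond, which gives C9 two double bonds in the ketene, one to C4 and one to its oxygen. N1-N8 rises to a triple bond. Every structure stays as optimised in the gas phase; a solvent model changes the energy alone; as its zero a barrier has the reactant at its lowest located minimum; barriers are told in electronic energy, at B3LYP-D3(BJ)/def2-SVP. This step has a barrier of 44.3 kcal/mol in a conductor-like polarizable continuum model of acetonitrile and one of 44.9 kcal/mol in the SMD (solvation model based on density) continuum model of acetonitrile, a shift of +0.6 kcal/mol with the change of model. With 110 steps of this class counted, the barrier shifts by a median of +0.6 kcal/mol, in eight of ten steps by +0.3 kcal/mol to +0.8 kcal/mol; this step, itself counted, lies within that span. When a further step of the class is taken up, the estimate of the barrier in the SMD model of acetonitrile is the value in the conductor-like model of acetonitrile plus 0.6 kcal/mol; the margin on that is 0.3 kcal/mol, the farthest that the span runs from its median; what the margin covers is the shift's spread among the counted steps, not a model's error. Put to this step, the rule gives 44.3 kcal/mol plus 0.6 kcal/mol, or 44.9 kcal/mol: to the tenth the barrier computed in the SMD model of acetonitrile; without the 0.6 kcal/mol of the rule the gap is 0.6 kcal/mol. On the same geometries the more reliable ωB97M-V/def2-TZVP puts this step's gas-phase barrier 10.3 kcal/mol lower than B3LYP-D3(BJ)/def2-SVP does.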